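At the reactant end nothing has moved yet, and two molecules lie side by side: the fluorinated quinone `O=C1C=C(F)C(=O)[CH:4]=[CH:3]1` and the peracid `C[C:6](=[O:2])[O:9][OH:10]`. The quinone is a six-membered ring with two carbonyl groups and two ring double bonds. One double bond carries the fluorine; the other, C3-C4, carries only hydrogens, and that is the one that reacts. In the peracid, O10 is the outer oxygen. It holds H10 on one side and is tied through O9 to the carbonyl carbon C6, whose carbonyl oxygen is O2.

The products are the epoxide `O=C1C=C(F)C(=O)[C@@H:4]2[C@H:3]1[O:10]2` and acetic acid `C[C:6]([OH:2])=[O:9]`. Reading one side against the other gives the bookkeeping. O10 ends up bridging C3 and C4, so C3-O10 forms and C4-O10 forms, and C3-C4 drops to a single bond. The peroxide link O10-O9 breaks. H10 changes hands within the peracid: O10-H10 breaks and H10-O2 forms. In the acid that leaves, O9 has become the carbonyl oxygen and O2 the hydroxyl oxygen.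

That is a lot of traffic around one oxygen atom, and the drawings leave several things open. Where on the path does the transition state lie? How high is it? Does the peroxide bond give way ahead of the hydrogen transfer, or do the two go as one? And does all of it happen in a single sweep?

Two conventions are needed for what comes next: by bond order is meant the Wiberg bond order in the IAO basis, by charge the IAO charge, and what follows is electronic energy at B3LYP-D3(BJ)/def2-SVP in the gas phase wherever nothing else is named, with each barrier counted from the complex of the two partners.

The place to look on the way up is O10 and its four neighbours, the two ring carbons on one side, H10 and O9 on the other. In the calculation, at 26% of the stretch of the path in which the bonds change the electronic energy at B3LYP-D3(BJ)/def2-SVP in the gas phase is 17.5 kcal/mol above the complex of the two partners, with C3-O10 at 2.11 Å (bond order 0.18), C4-O10 at 2.25 Å (0.15), H10-O2 at 1.56 Å (0.17), O10-H10 at 1.02 Å (0.69), O10-O9 at 1.66 Å (0.76).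

Next comes the top of the hill. As for its position, the transition state comes at 48% of the stretch of the path in which the bonds change. The computed path has a barrier in electronic energy above the complex of the two partners at B3LYP-D3(BJ)/def2-SVP in the gas phase that comes to 22.9 kcal/mol. A single-point energy on the same geometry gives a barrier in electronic energy above the complex of the two partners at ωB97M-V/def2-TZVP//B3LYP-D3(BJ)/def2-SVP in the gas phase that comes to 33.5 kcal/mol.

Now the question of sequence between the peroxide bond and the hydrogen. Here along the path O10-O9 changes before H10-O2. The two bonds to H10 can be asked about as a pair, and along the path H10-O2 and O10-H10 change together. On the overall shape, along the path the bonds change in one stage.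

What remains is the product end, where the thing to check is the three-membered ring on the quinone and where H10 now sits relative to O2 and O10: at 95% of the stretch of the path in which the bonds change the electronic energy at B3LYP-D3(BJ)/def2-SVP in the gas phase is 16.9 kcal/mol below the complex of the two partners, with C3-O10 at 1.50 Å (bond order 0.88), C4-O10 at 1.68 Å (0.79), H10-O2 at 0.99 Å (0.72), O10-H10 at 1.61 Å (0.14), O10-O9 at 2.24 Å (0.05).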